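Which bonds change between which labelled atoms in `CN(C)C(=O)c1cc[c:8](-[c:3]2[n:7][o:9][c:4](=O)[o:5]2)cn1>>CN(C)C(=O)c1cc[c:8]([N:7]=[C:3]=[O:5])cn1.O=[C:4]=[O:9]`, and what barrier does the calculation give for the step?

C3 stands in a ring of five atoms, C3, N7, O9, C4 and O5, and outside that ring it is bonded to C8. Its two ring neighbours are N7 and O5, so C3 bears two heteroatoms and one carbon, and no hydrogen. N7 is bonded to O9. O5 and O9 are both bonded to C4, and C4 also bears a carbonyl oxygen outside the ring, an atom without a label. C8 is a carbon of a pyridine ring and bears no hydrogen; its two neighbours in that ring are carbons with one hydrogen each. Opposite C8 in the pyridine ring stands the carbon that bears the dimethylamide group, and that carbon is bonded to the ring nitrogen.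

The step drawn here, read from left to right, is a loss of carbon dioxide from a dioxazolone to an isocyanate (the Lossen type).

Three bonds break. C8-C3 breaks, and this parts the pyridine ring from the ring of five atoms. N7-O9 breaks and C4-O5 breaks, and the ring of five atoms opens into two fragments: one holds C3, N7 and O5, the other holds C4, O9 and the carbonyl oxygen. One bond forms: the new bond C8-N7 joins the pyridine ring to N7. C3-O5 rises to a double bond, and O9-C4 rises to a double bond. Nothing at the dimethylamide group changes as drawn, and the pyridine ring keeps all its ring atoms. In `CN(C)C(=O)c1cc[c:8]([N:7]=[C:3]=[O:5])cn1`, C8 bears N7 where it bore C3, and C3 is bonded to N7 and O5 alone, which makes the isocyanate group. In `O=[C:4]=[O:9]`, C4 has two double bonds, one to O9 and one to the unlabelled oxygen.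

B3LYP-D3(BJ)/def2-SVP, gas phase, for energies, geometries and harmonic frequencies alike; in this class one molecule passes through the saddle point, and both barriers count from the reactant at its lowest located minimum.

Zero-point energy is what a molecule's vibrations keep at absolute zero; a barrier takes in its change from starting point to saddle point.

A correction of -3.3 kcal/mol leads from 42.4 kcal/mol in electronic energy to 39.1 kcal/mol with zero-point energy.

Four in five of 233 counted reactions of the class show a correction from -3.3 kcal/mol to -3.0 kcal/mol, median -3.2 kcal/mol.

Among these reactions a correction of -3.2 kcal/mol brought the electronic barrier to the one with zero-point energy, within a margin of 0.2 kcal/mol, in at least four cases in five.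

What the median correction gives here, 39.2 kcal/mol, misses the computed 39.1 kcal/mol by 0.1 kcal/mol: inside the margin.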